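`CC(C)[C:3]1([S@@:7](C)=[O:6])CC[CH2:2]1`

The bonds to make and break are H2-O6, H2-C2 and C3-S7, and the drawing holds all of them: `CC(C)[C:3]1([S@@:7](C)=[O:6])CC[CH2:2]1>>CC(C)[C:3]1=[CH:2]CC1.C[S:7][OH:6]`. As drawn, from left to right, this step is a sulfoxide syn elimination. On the product side H2-O6 is new, while H2-C2 and C3-S7 are gone. C2-C3 rises to a double bond, and O6-S7 drops to a single bond. The starting molecule is a cyclobutane with two groups on one ring carbon. That carbon is C3, which holds an isopropyl group and the sulfur S7. S7 is a stereocentre, and besides C3 it bears a methyl group and the oxygen O6, drawn with a double bond to sulfur. C2 is the neighbouring ring methylene, a carbon with two hydrogens, one of them H2. The right side shows two separate molecules. One is a cyclobutene with the isopropyl group on C3, the alkene carbon that carries no hydrogen, and C2 as its partner in the double bond, bearing one hydrogen. In the other, a sulfur compound, S7 carries the methyl group and O6, and O6 with H2 is a hydroxyl group. The energies are electronic, in the gas phase; the two levels differ in how the energy is computed, not in the structures: the geometries are those of B3LYP-D3(BJ)/def2-SVP; by reaction energy is meant the difference between the separate, relaxed molecules of the two sides. The reaction energy of this step is 16.7 kcal/mol at B3LYP-D3(BJ)/def2-SVP, 21.0 kcal/mol at B3LYP-D3(BJ)/def2-TZVP; that is a shift of +4.3 kcal/mol. Over 121 counted steps of this class, the median shift is +4.7 kcal/mol, with eight of ten between +2.9 kcal/mol and +6.1 kcal/mol; this step is among those counted and lies inside that span. For a further step of this class, the class's rule gives that step's reaction energy at B3LYP-D3(BJ)/def2-TZVP as the one at B3LYP-D3(BJ)/def2-SVP plus 4.7 kcal/mol; 1.8 kcal/mol is the margin, that span's farthest reach from its median; it is the shift's spread that the margin measures: how near either level comes to the true value is another matter. This step by the rule: 16.7 kcal/mol plus 4.7 kcal/mol comes to 21.4 kcal/mol, where B3LYP-D3(BJ)/def2-TZVP gives 21.0 kcal/mol, a gap of 0.4 kcal/mol, inside the margin; without the median shift the two values lie 4.3 kcal/mol apart.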